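What could the forecaster see, and what could it not? It saw the structures and the bonds that change, and it saw no energy, no length and no charge. The step as drawn is `CC(C)/[CH:7]=[S+:1]/[O-:9].C/[CH:2]=[CH:5]/c1ccco1>>CC(C)[C@@H:7]1[S:1][O:9][C@@H:2](C)[C@@H:5]1c1ccco1`. The step drawn here, read from left to right, is a 1,3-dipolar cycloaddition of a sulfine (a thiocarbonyl oxide) to an alkene. Partner A is `CC(C)/[CH:7]=[S+:1]/[O-:9]`, which bears S1, C7 and O9, and partner B is `C/[CH:2]=[CH:5]/c1ccco1`, which bears C2 and C5.

The drawing alone already tells a good deal. C7 carries the isopropyl group, C5 carries the furyl ring and C2 carries the methyl group. Two bonds form, C7-C5 and O9-C2, and the ring of the product has five atoms: C7, S1, O9, C2 and C5.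

From there the forecaster had to reason. The forecaster reasoned that the furyl ring should draw the oxygen end toward C5. In the drawing, O9 goes to C2 and C7 goes to C5. The forecaster inferred that the carbon-carbon bond should lead. It thought C7 the more nucleophilic end of partner A and the oxygen only weakly electrophilic, probably mistakenly, since the nucleophilic end of a sulfine is usually the oxygen. It expected C7-C5 to be the shorter bond, and it expected O9-C2 to stay stretched well behind. The forecaster judged that the isopropyl group and the donor on the alkene should raise the barrier somewhat. The forecaster pictured one bond partly formed and the other lagging, and it concluded that the transition state should be early.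

What has to be known to test all this? The existence of a single saddle point comes before anything else: does one separate the two ends, or must an intermediate be crossed? The path runs in one stage.

Then the geometry of that saddle point, bond by bond. The optimised structure has C7-C5 measuring 2.29 Å at the transition state. The forecast of 2.20 Å for C7-C5 came out 0.09 Å too short, which counts as a hit.

The oxygen side needs its own check. The same structure has O9-C2 measuring 2.03 Å. The forecast of 2.38 Å for O9-C2 came out 0.35 Å too long. The guess that C7-C5 would be the shorter bond did not hold.

Lengths mean little without their end points, so where do these bonds finish? The product has C7-C5 measuring 1.56 Å at the product end of the path and O9-C2 measuring 1.43 Å.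

A sounder yardstick has to be named at this point: by bond order is meant the Wiberg bond order in the IAO basis, by charge the IAO charge, at B3LYP-D3(BJ)/def2-SVP. So how far along are the new bonds? C7-C5 stands at 34% of its change in bond order at the transition state, and O9-C2 stands at 39% of its change in bond order. The calculation also yields a synchronicity of 0.93 at the transition state. On average the two forming bonds stand at 37% of their change in bond order at the transition state. The blind forecast that the transition state would be early holds: the saddle point is early.

Which pair of frontier orbitals stands closer? The gap from the HOMO of partner A to the LUMO of partner B at B3LYP-D3(BJ)/def2-SVP, 5.9 eV, is larger than the gap from the HOMO of partner B to the LUMO of partner A at B3LYP-D3(BJ)/def2-SVP, 3.7 eV. And which way has charge moved by the saddle point? Partner B has given up 0.08 e of charge at the transition state.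

Energy comes next, and its convention has to be fixed: the level is ωB97M-V/def2-TZVP//B3LYP-D3(BJ)/def2-SVP in the gas phase and the energies are given in electronic energy, unless something else is named; a barrier is counted from the complex of the two partners. What does bending the two partners into shape cost? The electronic distortion energy of partner B at B3LYP-D3(BJ)/def2-SVP in the gas phase, 10.4 kcal/mol, is smaller than that of partner A, 14.1 kcal/mol. Set against that stands an electronic interaction energy of -19.2 kcal/mol between the two distorted partners at the transition state at B3LYP-D3(BJ)/def2-SVP in the gas phase.

What about the two ends of the path? In the calculation there is a reaction energy of -26.0 kcal/mol in electronic energy between the minima at the two ends of the path at ωB97M-V/def2-TZVP//B3LYP-D3(BJ)/def2-SVP in the gas phase.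

One question remains, the height of the climb, and a sceptic will want it from several methods on the same geometries. With the saddle point and the minima on both sides kept as optimised at B3LYP-D3(BJ)/def2-SVP, the barrier in electronic energy above the complex of the two partners in the gas phase comes to 14.3 kcal/mol at B3LYP-D3(BJ)/def2-SVP, 14.5 kcal/mol at B3LYP-D3(BJ)/6-31G(d), 20.4 kcal/mol at B3LYP-D3(BJ)/def2-TZVP, 16.3 kcal/mol at M06-2X/6-311+G(d,p) and 21.7 kcal/mol at ωB97M-V/def2-TZVP. The blind forecast of 17.0 kcal/mol for the barrier in electronic energy above the complex of the two partners at ωB97M-V/def2-TZVP//B3LYP-D3(BJ)/def2-SVP in the gas phase came out 4.7 kcal/mol too low.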